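A: Begin with what the forecaster could see: the drawn reactant `C[C@H:5](N)[NH:8][C:2](=O)O`, the two products `[H]/N=C(\C)N` and `O=CO`, the list of bonds that change, and the method. It saw no energy, no length and no charge from the calculation.

B: And the change itself, read off the drawing?

A: H5 leaves C5 and goes to C2. The labelled reaction is `C[C@H:5](N)[NH:8][C:2](=O)O>>[H]/[N:8]=[C:5](\C)N.O=[CH:2]O`. C5-H5 breaks, C2-H5 forms, N8-C2 breaks. The reacting atoms C5, H5, C2 and N8 form a ring of four atoms at the transition state.

B: How did the forecaster get from there to a barrier?

A: The forecaster reasoned that a ring of this size would give the migrating hydrogen poor overlap and should make the step costly. It expected two things to soften the cost. The forecaster thought that positive character developing at C5 would be spread over the two nitrogen atoms attached to it. The forecaster judged that C2, bearing two oxygen atoms, should be ready to take up a hydride. Its barrier was therefore expected to lie under that of an unassisted shift of this kind.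

B: What about the look of the transition state?

A: The forecaster assumed that products and reactant would be of like stability and concluded that the transition state should sit midway. It expected C5-H5 to be stretched only partly. It expected N8-C2 to be lengthened enough for the lone pair on N8 to begin to conjugate with C5, yet short of separation.

B: Then the geometry. Where does H5 sit at the saddle point?

A: The bond starts from a C5-H5 distance of 1.11 Å at the reactant end of the path, and the optimised saddle point has a C5-H5 distance of 1.72 Å at the transition state. On this length, the forecast of 1.32 Å for C5-H5 is 0.40 Å shorter than the calculated value.

B: How does the new bond to C2 compare?

A: C2-H5 at the transition state, 1.34 Å, is shorter than C5-H5, 1.72 Å.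

B: And the bond between nitrogen and the carboxyl carbon?

A: The path begins with an N8-C2 distance of 1.36 Å at the reactant end of the path and reaches an N8-C2 distance of 1.51 Å at the transition state. The forecast of 1.85 Å for N8-C2 is 0.34 Å longer than the calculated value.

B: Lengths are one measure. How far have the bonds come electronically?

A: A convention is needed here: charges are IAO charges and bond orders are Wiberg bond orders in the IAO basis, at B3LYP-D3(BJ)/def2-SVP. By that measure C5-H5 stands at 76% of its change in bond order at the transition state, C2-H5 stands at 62% of its change in bond order, and N8-C2 stands at 30% of its change in bond order.

B: What moves in the imaginary mode?

A: The saddle point carries a single imaginary frequency of 1061i cm-1. In it C5-H5 makes up 51% of the stretching of the three forming and breaking bonds in the imaginary mode, and N8-C2 makes up 2% of the stretching of the three forming and breaking bonds in the imaginary mode.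

B: Does H5 carry charge as it crosses?

A: The analysis has H5 with a charge of 0.12 e at the reactant end of the path and H5 with a charge of -0.08 e at the transition state. For its former partner it has C5 with a charge of 0.12 e at the reactant end of the path and C5 with a charge of 0.34 e at the transition state.

B: Averaged over the three bonds, where is the saddle point on the path?

A: The three forming and breaking bonds have made 56% of their change in bond order on average. Regarding its position, the blind forecast that the transition state would be central holds: the transition state is central.

B: Now the energies. On what footing?

A: For all of them, the level is M06-2X/def2-TZVP//B3LYP-D3(BJ)/def2-SVP in the gas phase and the energies are given in electronic energy, unless something else is named; a barrier is counted from the minimum at the reactant end of the path. The two ends of the path are separated by a reaction energy of 8.7 kcal/mol in electronic energy between the minima at the two ends of the path at M06-2X/def2-TZVP//B3LYP-D3(BJ)/def2-SVP in the gas phase. At this level and between these minima, the step is more uphill than the forecaster's assumption of like stability implied.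

B: How high is the climb?

A: The calculation finds a 78.1 kcal/mol barrier in electronic energy above the minimum at the reactant end of the path at M06-2X/def2-TZVP//B3LYP-D3(BJ)/def2-SVP in the gas phase. Against that number, the blind forecast of 42.0 kcal/mol for the barrier in electronic energy above the minimum at the reactant end of the path at M06-2X/def2-TZVP//B3LYP-D3(BJ)/def2-SVP in the gas phase lies 36.1 kcal/mol under the calculated value.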